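`[CH2:9]=[CH2:10].N#Cc1ccc([C:6](=[O:7])[O:3][OH:5])cc1>>[CH2:9]1[CH2:10][O:5]1.N#Cc1ccc([C:6]([OH:7])=[O:3])cc1`

`[CH2:9]=[CH2:10].C1CCC([C:6](=[O:7])[O:3][OH:5])C1>>[CH2:9]1[CH2:10][O:5]1.C1CCC([C:6]([OH:7])=[O:3])C1`

Read from left to right, both reactions drawn here are of one class: each is an epoxidation of an alkene by a peracid (the Prilezhaev reaction).

The single change between the two structures is the group on C6: a 4-cyanophenyl ring in the 4-cyanophenyl member and a cyclopentyl ring in the cyclopentyl member. In both members the alkene is ethene, with C9 and C10 joined by a double bond. The peracid has C6 double-bonded to O7 and single-bonded to O3; O3 is bonded to O5, and O5 bears H5. Across the reaction as drawn, C9-O5 and C10-O5 form, O5-O3 and O5-H5 break, and H5-O7 forms. C9-C10 drops to a single bond, C6-O7 drops to a single bond, and O3-C6 rises to a double bond. The varied group is bonded directly to C6, an atom that neither forms nor breaks a bond as drawn. C6 is bonded to O3 and O7, the atoms at which O5-O3 breaks and H5-O7 forms. In the 4-cyanophenyl member, the cyano group stands on the ring carbon para to the one bonded to C6. One product is oxirane, a three-membered ring of two carbons and an oxygen. Its atoms are C9, C10 and O5. The other product is a carboxylic acid that retains the varied group on C6, with O3 as the carbonyl oxygen and O7 as the hydroxyl oxygen bearing H5.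

Either member's barrier starts from the separated molecules; every barrier below is an electronic energy in the gas phase; gaps of 1.0 kcal/mol or less are left uncalled; no structure is optimised anew for either level: the geometries are those of B3LYP-D3(BJ)/def2-SVP. At M06-2X/def2-TZVP the calculation gives 27.4 kcal/mol for the 4-cyanophenyl member and 30.6 kcal/mol for the cyclopentyl member: the two lie 3.2 kcal/mol apart, and the 4-cyanophenyl member has the lower barrier. For the 4-cyanophenyl member the barrier at ωB97M-V/def2-TZVP is 23.4 kcal/mol, for the cyclopentyl member it is 26.8 kcal/mol: the 4-cyanophenyl member has the lower one, by 3.4 kcal/mol. Going from M06-2X/def2-TZVP to ωB97M-V/def2-TZVP, the barrier of the 4-cyanophenyl member moves by -4.0 kcal/mol, that of the cyclopentyl member by -3.8 kcal/mol; the cyclopentyl member's barrier less the 4-cyanophenyl member's makes a gap of +3.2 kcal/mol before the change and of +3.4 kcal/mol after, a move of 0.2 kcal/mol. With 570 pairs of 412 reactions of this class counted, by size, the median move is 4.1 kcal/mol for a barrier and 0.2 kcal/mol for a gap, and eight gaps of ten move by 0.5 kcal/mol or less; 443 of the pairs have a gap that is called at M06-2X/def2-TZVP: at ωB97M-V/def2-TZVP the order is kept in 422 of these, turned round in none and too close to call in 21; the count holds this pair too. With a further pair of the class in view, the gap at M06-2X/def2-TZVP stands for the gap at ωB97M-V/def2-TZVP, give or take 0.5 kcal/mol in eight cases of ten; a single barrier is another matter: its median move, 4.1 kcal/mol, is at least twice the gap's, 0.2 kcal/mol; none of these numbers says how accurate either level is. This pair's gap moves by 0.2 kcal/mol, within the 0.5 kcal/mol that eight of ten keep; the pair's order holds: the 4-cyanophenyl member has the lower barrier at M06-2X/def2-TZVP and at ωB97M-V/def2-TZVP.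

How often such an estimate holds was counted on some computed cases of the class; for further cases it may hold less often.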